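`CC[C@@H:1](C)[c:4]1[n:8][o:7][c:9](=O)[o:3]1>>CC[C@@H:1](C)[N:8]=[C:4]=[O:3].O=[C:9]=[O:7]`

`COC(OC)[C@@H:1](C)[c:4]1[n:8][o:7][c:9](=O)[o:3]1>>COC(OC)[C@@H:1](C)[N:8]=[C:4]=[O:3].O=[C:9]=[O:7]`

Read from left to right, both reactions drawn here are of one class: each is a loss of carbon dioxide from a dioxazolone to an isocyanate (the Lossen type).

What stays the same in both reactions is the core: a five-membered dioxazolone ring of two carbons, two oxygens and one nitrogen, with a carbonyl oxygen on one of the ring carbons. In the labels, the ring runs C4, N8, O7, C9, O3 and back to C4, and C9 is the carbonyl carbon. Outside the ring, C4 carries C1, a carbon with one hydrogen and one methyl group on it. The bond changes are the same for the ethyl member and the dimethoxymethyl member. C1-C4 breaks and C1-N8 forms, so the side chain ends up on nitrogen. N8-O7 breaks and C9-O3 breaks, which opens the ring into two fragments. C4-O3 rises to a double bond, and O7-C9 rises to a double bond. The one group that differs stands directly on C1, an atom where one bond forms and one breaks: the ethyl member has an ethyl group there, and the dimethoxymethyl member has a carbon bearing two methoxy groups and one hydrogen. Each reaction gives carbon dioxide, made of C9 with its two oxygens, and an isocyanate, in which C4 stands between N8 and O3 and N8 bears C1.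

The geometries come from the gas phase for both media; both members' barriers are counted from the reactant at its lowest located minimum; at 1.0 kcal/mol or less a gap counts as too close to call; the numbers compared are electronic energies at B3LYP-D3(BJ)/def2-SVP. In the gas phase the barrier is 36.8 kcal/mol for the ethyl member and 37.9 kcal/mol for the dimethoxymethyl member; the ethyl member's is the lower by 1.1 kcal/mol. The ethyl member comes to a barrier of 37.7 kcal/mol in a conductor-like polarizable continuum model of acetonitrile, the dimethoxymethyl member to one of 38.7 kcal/mol: 1.0 kcal/mol apart, and so too close to call. Set against the gas phase, the conductor-like model of acetonitrile moves the ethyl member's barrier by +0.9 kcal/mol and the dimethoxymethyl member's by +0.8 kcal/mol; the gap, the dimethoxymethyl member's barrier less the ethyl member's, goes from +1.1 kcal/mol to +1.0 kcal/mol: a move of 0.1 kcal/mol. Over 269 counted pairs, made of 190 reactions of this class, a barrier's move has a median size of 0.7 kcal/mol, a gap's move one of 0.4 kcal/mol, and eight of ten gaps move by no more than 0.9 kcal/mol; 63 of the pairs have a gap that is called in the gas phase: in the conductor-like model of acetonitrile the order is kept in 51 of these, turned round in none and too close to call in 12; this pair is one of those counted. Should a further pair of this class come up, the gap in the gas phase carries over to the conductor-like model of acetonitrile as it is, within 0.9 kcal/mol in eight cases of ten; a barrier by itself moves by 0.7 kcal/mol in the median, more than a gap (0.4 kcal/mol) but less than twice as far; these numbers leave aside how near the continuum model comes to the truth. For this pair the gap's move is 0.1 kcal/mol: within the 0.9 kcal/mol that covers eight cases of ten; the order of the two is called in the gas phase and too close to call in the conductor-like model of acetonitrile.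

How often such an estimate holds was counted on some computed cases of the class; for further cases it may hold less often.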